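Bonds to make and break in `CC(C)O[C:8]([O:7][CH2:1][C:5]#[CH:9])=[CH2:3]>>CC(C)O[C:8](=[O:7])[CH2:3][CH:9]=[C:5]=[CH2:1]`: C3-C9 forms and O7-C1 breaks. As drawn, from left to right, this step is a propargyl Claisen-type [3,3]-sigmatropic rearrangement to an allene.

Start with the reactant. C8 is the hub: it carries a double bond out to C3, a single bond to O7, and a single bond to the oxygen of the isopropoxy group. C3 is a bare methylene end with two hydrogens. O7 links C8 to C1, and C1 is a methylene that carries the alkyne. C1 is singly bonded to C5, and C5 is triple-bonded to C9, which ends the chain with one hydrogen. Read from one end, the reacting atoms run C3, C8, O7, C1, C5, C9. C3 and C9 are the two ends of that chain, and they are the pair that gets joined. The drawn reactant has no ring anywhere, and the isopropoxy group is the one substituent off the reacting chain.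

Beyond the one bond that forms and the one that breaks, four bonds change order. C8-O7 rises to a double bond. C3-C8 drops to a single bond. C1-C5 rises to a double bond. C5-C9 drops from a triple to a double bond. At the saddle point the reacting atoms form a ring of six atoms.

New in the product: C8 is now a carbonyl carbon of an isopropyl ester, with O7 bonded to C8 alone. C3 is a methylene bridging C8 and C9. C9, C5 and C1 make up the allene, with one hydrogen on C9, none on C5 and two on C1.

On geometries from B3LYP-D3(BJ)/def2-SVP throughout: electronic energies in the gas phase, with barriers from the reactant at its lowest located minimum. 22.7 kcal/mol at B3LYP/def2-SVP, 20.5 kcal/mol at B3LYP-D3(BJ)/def2-SVP: this step's barrier moves by -2.2 kcal/mol between the two. That move has a median of -2.6 kcal/mol in its class (177 steps computed alike) and runs from -4.3 kcal/mol to -1.2 kcal/mol in eight of ten: this step lies inside that span. Add the class's median to a barrier at B3LYP/def2-SVP: in eight of ten or more of these steps the sum lay within 1.7 kcal/mol of the barrier at B3LYP-D3(BJ)/def2-SVP; on a next step of the class allow for as much. On this step itself 22.7 kcal/mol with the median added gives 20.1 kcal/mol, 0.4 kcal/mol from the 20.5 kcal/mol at B3LYP-D3(BJ)/def2-SVP: within that allowance; without the median added the miss is 2.2 kcal/mol; this step is itself among the 177 steps counted.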